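`COC(=O)C[C@:7]12O[C@H:5]([CH:6]=[CH:9]1)[C:4](C(F)(F)F)=[C:3]2C(F)(F)F`

Start with the two bridgeheads, C7 and C5, and you will see that the oxygen links them. C7 carries a methylene group, and that methylene leads on to the methyl ester group. C5 carries one hydrogen. Now step one atom along. Next to C7 sits C3 and next to C5 sits C4; each of these carries a trifluoromethyl group, and the two share a double bond. Also next to C7 sits C9 and next to C5 sits C6; these two carry one hydrogen each and share the other double bond. So the bridgeheads are tied by three links: the oxygen, the C3-C4 unit and the C6-C9 unit.

Here is the step as drawn, with those labels: `COC(=O)C[C@:7]12O[C@H:5]([CH:6]=[CH:9]1)[C:4](C(F)(F)F)=[C:3]2C(F)(F)F>>COC(=O)C[c:7]1o[cH:5][c:4](C(F)(F)F)[c:3]1C(F)(F)F.[CH:9]#[CH:6]`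

As drawn, from left to right, this step is a retro-Diels-Alder loss of an alkyne from a 7-oxanorbornadiene to a furan.

Compare the two sides and you can read off what must happen. Two bonds break, C7-C9 and C5-C6, and each of them leaves a bridgehead. The oxygen stays on C7 and on C5. The ring through C7, the oxygen, C5, C4 and C3 remains and is the furan on the right, with its ester side chain still on C7 and its trifluoromethyl groups still on C3 and C4. C6 and C9 leave as the alkyne, with a hydrogen on each. What the drawing leaves open is the height of the barrier and the place of the transition state on the path.

Two conventions now. Barriers are counted from the minimum at the reactant end of the path; unless something else is named they are given in electronic energy, in the gas phase, at B3LYP-D3(BJ)/def2-SVP. By bond order is meant the Wiberg bond order in the IAO basis.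

Keep your eye on C7-C9 and C5-C6 as you walk the path. Where do they stand on the way up? 27% into the stretch of the path in which the bonds change, the electronic energy at B3LYP-D3(BJ)/def2-SVP in the gas phase stands at 24.9 kcal/mol above the minimum at the reactant end of the path; C7-C9 is 1.93 Å long (bond order 0.69), C5-C6 is 1.88 Å long (0.73).

Where does the transition state lie? The transition state lies at 51% of the stretch of the path in which the bonds change. Judged by how far the bond changes have come, the transition state is central.

How high does it stand? The calculation gives a 35.0 kcal/mol barrier in electronic energy above the minimum at the reactant end of the path at B3LYP-D3(BJ)/def2-SVP in the gas phase. Right beside it stands a 39.4 kcal/mol barrier in electronic energy above the minimum at the reactant end of the path at ωB97M-V/def2-TZVP//B3LYP-D3(BJ)/def2-SVP in the gas phase. The path has a single stage.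

Now look once more at C7-C9 and C5-C6, on the other side of the transition state. 100% into the stretch of the path in which the bonds change, the electronic energy at B3LYP-D3(BJ)/def2-SVP in the gas phase stands at 19.0 kcal/mol above the minimum at the reactant end of the path; C7-C9 is 2.59 Å long (bond order 0.05), C5-C6 is 2.63 Å long (0.05). The point at 100% of that stretch is not the path's end: its energy stands 10.9 kcal/mol above the minimum at the product end of the path. The calculation puts the step at an 8.1 kcal/mol reaction energy in electronic energy between the minima at the two ends of the path at B3LYP-D3(BJ)/def2-SVP in the gas phase.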